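In `c1(NC(=O)c2[c:4](c(C(C)(C)C)cc(C(=O)c3ccc(cc3)Cl)c2C)[O-:1])ccc(cc1Cl)[N+]([O-])=O.[CH3:6][Cl:5]>>[c:4]1(c(cc(c(c1C(=O)Nc1ccc([N+](=O)[O-])cc1Cl)C)C(=O)c1ccc(Cl)cc1)C(C)(C)C)[O:1][CH3:6].[Cl-:5]`, the bond O1-C6 has to form and the bond C6-Cl5 has to break. As drawn, the step is a displacement of halide from an alkyl halide by an aryloxide. In the substrate, O1 carries the negative charge as drawn and is bonded to the ring carbon C4. The two ring carbons next to C4 bear a tert-butyl group and an amide group, and the amide nitrogen carries a second ring with a chlorine and a nitro group. Around the rest of the ring stand a ring hydrogen, a chlorobenzoyl group and a methyl group. In the chloromethane, C6 carries three hydrogens and Cl5. In the products, O1 is bonded to both C4 and C6, and Cl5 stands alone as chloride. The negative charge drawn on O1 in the reactants is drawn on Cl5 in the products.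

Several questions are open from these drawings. What angle do O1, C6 and Cl5 make at the transition state? How long are the two changing bonds there, and how much bond order does each have? Which molecule gives charge? How high is the barrier, and how do the two sides compare in energy?

The computed structures have C6-Cl5 of length 1.79 Å at the reactant end of the path and O1-C6 measuring 1.47 Å at the path's product end. The saddle point shows O1-C6 measuring 1.85 Å and C6-Cl5 at 2.40 Å in the transition structure. Its three reacting atoms have an angle O1-C6-Cl5 of 178° at the saddle.

Now the bond orders: charges and Wiberg bond orders come from GFN2-xTB. The saddle point has a bond order of 0.50 for O1-C6 at the saddle beside a bond order of 0.36 for C6-Cl5. The bond C4-O1 is drawn single on both sides of the reaction, and the calculation assigns it a bond order of 1.20 for C4-O1.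

Between the substrate and the chloromethane, which one gives charge and which one receives it? In the calculation, the substrate has given up charge at the saddle point, and the chloromethane has taken up charge at the saddle point.

The energies come next. For these, barriers count from the separate molecules, in gas-phase free energy (298 K, 1 atm, low modes treated after Grimme), unless noted. The neural network potential OrbMol v2 provided geometries and energies. The calculation gives the step a barrier that comes to 33.6 kcal/mol. For the step as a whole, it finds a reaction energy that comes to 30.1 kcal/mol between the isolated, relaxed molecules of the two sides. The barrier rests on one initial conformer. The potential approximates ωB97M-V/def2-TZVPD.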